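`C[C:1](=[O:7])[CH2:3][B:6](c1ccncc1)c1ccncc1`

A methyl group and a carbonyl oxygen, O7, sit on C1; C1 also bears the methylene carbon C3, and C3 carries boron, B6, which holds two pyridyl rings, each bound through the ring carbon opposite its nitrogen: `C[C:1](=[O:7])[CH2:3][B:6](c1ccncc1)c1ccncc1>>C[C:1]([O:7][B:6](c1ccncc1)c1ccncc1)=[CH2:3]`. The step drawn here, read from left to right, is a 1,3-shift of boron from carbon to oxygen in an alpha-boryl ketone.

What does each reacting atom hold in the reactant? C1 is the carbonyl carbon, with a double bond to O7 and single bonds to the methyl carbon and to C3. O7 is bound to C1 alone. C3 bears two hydrogens and stands between C1 and B6. B6 has three neighbours, all of them carbons: C3 and one carbon of each pyridyl ring. The structure as drawn has no formal charge on any atom.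

Which bonds change? Four bonds change, all among the atoms C1, C3, B6 and O7. B6-O7 forms, and B6-C3 breaks. C3-C1 rises to a double bond, and C1-O7 drops to a single bond.

Which parts of the molecule keep their bonds? The methyl group stays on C1, and the two hydrogens stay on C3. Both pyridyl rings stay on B6, and each ring nitrogen keeps its bonds as drawn.

What is new in the product? The product is a boron enolate. O7 bridges C1 and B6, C3 is a terminal methylene carbon, and the three neighbours of B6 are an oxygen and two ring carbons.

Counted from the reactant at its lowest located minimum: electronic energies, gas phase, geometries from B3LYP-D3(BJ)/def2-SVP throughout. This step's barrier is 8.8 kcal/mol at B3LYP-D3(BJ)/def2-SVP and 5.8 kcal/mol at ωB97M-V/def2-TZVP: it moves by -3.0 kcal/mol. For that change the class's median is -1.8 kcal/mol over 41 steps computed alike; eight of ten lie between -2.7 kcal/mol and -0.8 kcal/mol; this step lies under the lower end of that span. For a next step of this class computed alike: add the class's median to the barrier at B3LYP-D3(BJ)/def2-SVP and allow for 1.0 kcal/mol: in eight of ten or more of these steps the sum lay that near the barrier at ωB97M-V/def2-TZVP. This step's own sum, 7.0 kcal/mol, misses its barrier at ωB97M-V/def2-TZVP by 1.2 kcal/mol: more than the allowance; with nothing added the two barriers lie 3.0 kcal/mol apart; this step is one of the 41 steps counted.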